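`C[Si](C)(C)[N:1]=[N+:7]=[N-:6].C[C:8](C)=[CH2:4]>>C[Si](C)(C)[N:1]1[N:7]=[N:6][C:8](C)(C)[CH2:4]1`

`C[Si](C)(C)[N:1]=[N+:7]=[N-:6].CO[C:8](C)=[CH2:4]>>CO[C@:8]1(C)[N:6]=[N:7][N:1]([Si](C)(C)C)[CH2:4]1`

Each of the two reactions drawn here, read from left to right, is a 1,3-dipolar cycloaddition of an azide to an alkene.

In both the methyl member and the methoxy member the azide is the same molecule, trimethylsilyl azide: silicon carries three methyl groups and is bonded to N1, and the nitrogen chain runs N1, N7, N6, with the positive formal charge on N7 and the negative one on N6. The alkene keeps the same frame in both: a methylene end, C4, double-bonded to C8, and one methyl group on C8. Two bonds form in each reaction: N1-C4 and N6-C8. No bond is drawn as breaking. C4-C8 drops to a single bond, and N1-N7 drops to a single bond. The one group that changes is the remaining substituent on C8: a methyl group in the methyl member, where the alkene is isobutene, and a methoxy group, bonded through its oxygen, in the methoxy member. That group sits directly on C8, an alkene carbon that receives a new bond. Each product is a triazoline, a five-membered ring of N1, N7, N6, C8 and C4, with a double bond between N7 and N6 and the trimethylsilyl group on N1. In the methyl member's product C8 carries two methyl groups; in the methoxy member's product it carries a methyl and a methoxy group and is a stereocentre, drawn in one configuration.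

One set of geometries, from the gas phase, serves both media; the two barriers have one kind of zero: the separated molecules; the kind of energy and the level stay the same throughout: electronic energy, at B3LYP-D3(BJ)/def2-SVP; gaps of 1.0 kcal/mol or less are left uncalled.

The methyl member comes to a barrier of 18.9 kcal/mol in the gas phase, the methoxy member to one of 23.5 kcal/mol; the gap is 4.6 kcal/mol, and the lower barrier is the methyl member's.

For the methyl member the barrier in a conductor-like polarizable continuum model of acetonitrile is 20.4 kcal/mol, for the methoxy member it is 23.9 kcal/mol; the methyl member's is the lower by 3.5 kcal/mol.

The methyl member's barrier moves by +1.5 kcal/mol from the gas phase to the conductor-like model of acetonitrile, the methoxy member's by +0.4 kcal/mol; the methoxy member's barrier less the methyl member's makes a gap of +4.6 kcal/mol before the change and of +3.5 kcal/mol after, a move of 1.1 kcal/mol.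

Among 490 counted pairs that 505 reactions of the class form, the median size of a barrier's move is 1.4 kcal/mol, that of a gap's move 0.5 kcal/mol; 1.1 kcal/mol or less holds for eight of ten gaps; counted over the 278 pairs whose gap is called in the gas phase: the same order in the conductor-like model of acetonitrile in 228, the other order in none, too close to call in 50; this pair is among those counted.

With a further pair of the class in view, the gap in the conductor-like model of acetonitrile is usually found within 1.1 kcal/mol of the gap in the gas phase; against a gap's 0.5 kcal/mol, a barrier's own median move is 1.4 kcal/mol: twice as much or more; none of these numbers says how accurate the continuum model is.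

This pair's gap moves by 1.1 kcal/mol, within the 1.1 kcal/mol that eight of ten keep; and the order stands: the lower barrier is the methyl member's in the gas phase and in the conductor-like model of acetonitrile.

How often such an estimate holds was counted on some computed cases of the class; for further cases it may hold less often.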